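I start with the bonds in `c1ccc([C:4]#[N+:7][S-:3])cc1.CCO[C:8](C)=[CH2:2]>>CCO[C@@:8]1(C)[S:3][N:7]=[C:4](c2ccccc2)[CH2:2]1`. C4-C2 has to form. S3-C8 has to form. No pair of bonded atoms comes apart. C2-C8 drops to a single bond. C4-N7 is drawn triple on the left and double on the right.

I check the atoms. C4 carries the phenyl group and is tied to N7. N7 is tied to S3. On the left, N7 bears a formal plus charge and S3 a formal minus charge. On the right, neither charge is drawn. C8 carries the ethoxy group and the methyl group. C2 is the methylene end. So C4 meets C2, and S3 meets C8. The drawn product has a ring of C8, S3, N7, C4 and C2. I count five ring atoms.

The step drawn here, read from left to right, is a 1,3-dipolar cycloaddition of a nitrile sulfide to an alkene.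

I take the saddle point and the minima on both sides as optimised at B3LYP-D3(BJ)/def2-SVP. Every other level here is a single point on those structures. What is open? How high is the barrier at the geometry's own level? What do the other two levels give for this saddle point? How far apart do the numbers lie? And what of the energy of the whole reaction?

Before any number, I fix the convention: unless something else is named, an energy here is an electronic energy at B3LYP-D3(BJ)/def2-SVP in the gas phase and a barrier is counted from the separated molecules.

I begin with the geometry's own level. The calculation gives a barrier of 6.4 kcal/mol in electronic energy above the separated molecules at B3LYP-D3(BJ)/def2-SVP in the gas phase. Next I take a level that shares its basis set with that one. For this saddle point I now have a barrier of 17.3 kcal/mol in electronic energy above the separated molecules at B3LYP/def2-SVP//B3LYP-D3(BJ)/def2-SVP in the gas phase. Then I turn to the remaining level. Here the climb comes out as a barrier of 14.2 kcal/mol in electronic energy above the separated molecules at M06-2X/def2-TZVP//B3LYP-D3(BJ)/def2-SVP in the gas phase.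

Now the two ends of the arrow, with the levels in the same order. The geometry's own level has a reaction energy of -41.3 kcal/mol in electronic energy between the separate, relaxed molecules of the two sides at B3LYP-D3(BJ)/def2-SVP in the gas phase. Next stands a reaction energy of -30.8 kcal/mol in electronic energy between the separate, relaxed molecules of the two sides at B3LYP/def2-SVP//B3LYP-D3(BJ)/def2-SVP in the gas phase. The remaining level has a reaction energy of -42.0 kcal/mol in electronic energy between the separate, relaxed molecules of the two sides at M06-2X/def2-TZVP//B3LYP-D3(BJ)/def2-SVP in the gas phase.

How far does each barrier lie from the geometry's own level? I hold that reference fixed and take the levels in turn. With B3LYP-D3(BJ)/def2-SVP as the reference, B3LYP/def2-SVP//B3LYP-D3(BJ)/def2-SVP gives a barrier, counted from the separated molecules, that is 10.9 kcal/mol higher, in electronic energy in the gas phase. Then the remaining level: with B3LYP-D3(BJ)/def2-SVP as the reference, M06-2X/def2-TZVP//B3LYP-D3(BJ)/def2-SVP gives a barrier, counted from the separated molecules, that is 7.8 kcal/mol higher, in electronic energy in the gas phase.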